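Fluorinated groups sit next to both carbon atoms that react, as the drawing shows: `O=C(C(F)(F)F)[C:9]#[N+:7][S-:6].C[C:2](c1c(F)c(F)c(F)c(F)c1F)=[O:1]>>C[C@@:2]1(c2c(F)c(F)c(F)c(F)c2F)[C:9](C(=O)C(F)(F)F)=[N:7][S:6][O:1]1`. As drawn, from left to right, this step is a 1,3-dipolar cycloaddition of a nitrile sulfide to a carbonyl group. This way round is one of two ways in which these two partners could add; calculation alone does not settle which way such partners take in an experiment.

The molecule on the left is an open chain of three reacting atoms, C9, N7 and S6, with a triple bond C9-N7 and a single bond from N7 to S6; the drawing places a formal positive charge on N7 and a formal negative charge on S6. C9 is bonded directly to the carbonyl carbon of a trifluoroacetyl group, and that carbonyl carbon carries a trifluoromethyl group. The partner is a ketone with the carbonyl bond C2-O1. C2 carries a methyl group and a pentafluorophenyl ring, in which the two carbons flanking the point of attachment each bear fluorine, as do the other three ring carbons without a substituent link to C2. The drawing holds two carbonyl groups, and the ketone's is the one that reacts. Two bonds form: C9-C2 joins the carbon end of the nitrile sulfide to the ketone carbon, and S6-O1 joins the sulfur end to the ketone oxygen. C9-N7 drops to a double bond and C2-O1 drops to a single bond. New in the product is a five-membered ring of C2, C9, N7, S6 and O1, and the formal charges are gone. C2 now bears four different groups, methyl, pentafluorophenyl, O1 and C9, and is a stereocentre, drawn in one configuration.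

The two barriers are taken from the separated molecules; one level serves throughout, B3LYP-D3(BJ)/def2-SVP, for geometries and harmonic frequencies too; free energies are for ideal gases at 1 atm each, 298.15 K; in this class two molecules meet at the saddle point. Three terms lead from the electronic barrier to the free energy of activation: zero-point energy, thermal enthalpy, and minus the temperature times the entropy, each as a change. In free energy the barrier of this step reads 27.7 kcal/mol, in electronic energy 12.0 kcal/mol: they differ by the correction, +15.7 kcal/mol. At the saddle point the two partners travel and tumble as one body; the free motion that is lost shows in the entropy term, +15.4 kcal/mol by itself. 52 steps counted for the class: a median correction of +13.8 kcal/mol, four in five between +12.3 kcal/mol and +15.1 kcal/mol; this step's correction lies over that range. Once 13.8 kcal/mol was added, the electronic barrier came within the margin, 1.5 kcal/mol, of the barrier in free energy in at least four of five counted steps; estimate a further step likewise. Here: 12.0 kcal/mol plus 13.8 kcal/mol makes 25.8 kcal/mol, against 27.7 kcal/mol computed: 1.9 kcal/mol apart, outside the margin.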